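`CC(C)(C)[C:2](=[O:6])[SiH3:1]>>CC(C)(C)[C:2][O:6][SiH3:1]`

`N#Cc1ccc([C:2](=[O:6])[SiH3:1])cc1>>N#Cc1ccc([C:2][O:6][SiH3:1])cc1`

The pair shown is made of two reactions of a single class: from left to right as drawn, a 1,2-shift of silicon from carbon to oxygen in an acylsilane each time.

Both reactions turn on three labelled atoms: Si1, C2 and O6. On the left-hand side of the tert-butyl member and of the 4-cyanophenyl member stands an acylsilane, in which C2 carries a double bond to O6, a single bond to Si1 and the varied group. On the right-hand side of each stands a carbon C2 with two neighbours, the varied group and O6, and O6 links C2 to Si1. The right-hand side has a bond that the left-hand side lacks: Si1-O6 forms. Si1-C2 breaks and is gone from the right-hand side. C2-O6 drops to a single bond. The one group that is changed is the substituent on C2: a tert-butyl group in the tert-butyl member, a 4-cyanophenyl ring in the 4-cyanophenyl member. On both sides of each reaction this group stands on C2 itself, an atom whose bonds change, attached through its quaternary carbon in the tert-butyl member and through a ring carbon in the 4-cyanophenyl member. The cyano group stands para to that ring carbon, away from the atoms whose bonds change.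

Neither the kind of energy nor the medium changes: each number is an electronic reaction energy in the gas phase; two reaction energies within 1.0 kcal/mol of each other are too close to call; otherwise the more negative one is named as the lower; at neither level is a structure relaxed again: reactants and products stand as optimised at B3LYP-D3(BJ)/def2-SVP; either member's reaction energy is a difference between the reactant and the product, each at its lowest located minimum: right-hand side less left-hand side. At M06-2X/def2-TZVP, 28.2 kcal/mol is computed as the reaction energy of the tert-butyl member, 25.5 kcal/mol as that of the 4-cyanophenyl member: a difference of 2.7 kcal/mol, and the 4-cyanophenyl member lies lower. Taken at ωB97M-V/def2-TZVP, the reaction energy is 28.9 kcal/mol in the tert-butyl member's case and 26.3 kcal/mol in the 4-cyanophenyl member's: the 4-cyanophenyl member is lower in reaction energy by 2.6 kcal/mol. The difference, the 4-cyanophenyl member's reaction energy less the tert-butyl member's, is what a formal exchange would cost or give: the 4-cyanophenyl member's reaction forwards together with the tert-butyl member's backwards. The shifts from M06-2X/def2-TZVP to ωB97M-V/def2-TZVP are +0.7 kcal/mol (the tert-butyl member) and +0.8 kcal/mol (the 4-cyanophenyl member); with its sign, the difference is -2.7 kcal/mol before and -2.6 kcal/mol after the change, 0.1 kcal/mol apart. From 80 reactions of this class 98 pairs were formed and counted: the median shift of a reaction energy is 0.6 kcal/mol in size, the median change of a difference 0.1 kcal/mol; eight in ten differences change by 0.2 kcal/mol or less; for the 47 pairs that can be ranked at M06-2X/def2-TZVP, the ranking at ωB97M-V/def2-TZVP is the same in 45, reversed in none and too close to call in 2; that count includes this pair. If the pair is a new one of this class, no correction is applied: the difference at M06-2X/def2-TZVP is taken over at ωB97M-V/def2-TZVP, and eight times out of ten that misses by 0.2 kcal/mol or less; the lower member stays the lower in 45 of 47 pairs that can be ranked; single reaction energies are shifted at least twice as much, 0.6 kcal/mol against 0.1 kcal/mol in the median; the accuracy of either level is not what these counts test. In this pair the difference changes by 0.1 kcal/mol, within the rule's 0.2 kcal/mol; at M06-2X/def2-TZVP as at ωB97M-V/def2-TZVP, the lower reaction energy belongs to the 4-cyanophenyl member.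

How often such an estimate holds was counted on some computed cases of the class; for further cases it may hold less often.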